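Study notes on the pyridone and the substrate, as drawn: `c1c[c:5]([nH:9]cc1)=[O:1].CC(C)(C)O[C@](Oc1ccccc1)([N@@H+:7]1C[C@@H]2CCN(c3cncnc3)C[C@@H]21)[O-:8]>>CC(O[C@@](Oc1ccccc1)([OH:8])[N:7]1C[C@H]2[C@@H]1CN(CC2)c1cncnc1)(C)C.[OH:1][c:5]1[n:9]cccc1`

The forecaster pictured the pyridone as a shuttle working at both of its ends at once.

Reading the drawing for myself now. The central carbon of the substrate bears four groups: O8, a tert-butoxy group, a phenoxy group and N7. N7 is a ring nitrogen of the fused bicyclic amine, and it carries H7 and the formal plus charge, while O8 carries the formal minus charge. In the pyridone, N9 bears H9 and C5 bears O1 as a carbonyl oxygen. In the products, O8 bears the former H9, O1 bears the former H7, N7 is a neutral amine nitrogen and N9 is a bare ring nitrogen. O8-H9 and H7-O1 form, N7-H7 and N9-H9 break, and O1-C5 drops to a single bond.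

Back to the forecast. For the barrier, the forecaster reasoned that the cost should go mainly into compressing the two contacts that carry the protons. It expected the loss of zero-point energy in the two moving protons to offset part of that cost. The forecaster judged O8 the strongest base present, so H9 should move first. It expected H9 to sit nearly transferred at the saddle point. The forecaster reasoned that O1 should turn strongly basic only after N9 lost its proton. H7 should therefore be in flight at the transition state, closer to N7 or near the midpoint.

Now the calculation. What happens here is a proton relay through 2-pyridone which converts a zwitterionic tetrahedral adduct into the neutral form. Behind both energies and geometries stands OrbMol v2, a neural network potential. Before any energy: the measure is gas-phase free energy (low modes after Grimme, 298 K, 1 atm), from the minimum at the start of the path, unless noted; at the reactant end the molecules form one complex.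

Across the whole step the calculation shows a reaction energy of -2.0 kcal/mol between the minima at either end, the products lying together as one complex. How high is the climb to the saddle point? The step has a 1.1 kcal/mol barrier. The blind guess of 3.5 kcal/mol for the barrier lay 2.4 kcal/mol too high. The path began from a single starting conformer.

Now the transition state, bond by bond, beginning with the two bonds that break. In the reactant picture they show N7-H7 measuring 1.05 Å at the path's reactant end and N9-H9 at 1.05 Å at the start of the path. For the same two bonds at the transition state, N7-H7 in the transition structure, 1.14 Å, is shorter than N9-H9, 1.35 Å. The bond orders are of Wiberg's kind, taken from GFN2-xTB. How far has each bond changed there? The two breaking bonds carry a bond order of 0.61 for N7-H7 at the saddle and a bond order of 0.36 for N9-H9. The two new bonds carry a bond order of 0.50 for O8-H9 and a bond order of 0.27 for H7-O1. The carbon-oxygen bond of the pyridone shows a bond order of 1.36 for O1-C5.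

Last, the lengths of the new bonds. As a yardstick, take O8-H9 at 1.00 Å at the path's end and H7-O1 at 1.00 Å at the path's product end. On the side of O8, the computed structure shows an O8-H9 separation of 1.15 Å in the transition state. The guess of 1.07 Å for O8-H9 came out 0.08 Å too short. On the side of O1, it has H7-O1 measuring 1.38 Å in the transition state. The forecast of 1.35 Å for H7-O1 proved 0.03 Å too short. The potential was built to copy ωB97M-V/def2-TZVPD. To agree with DFT on steps of this kind, the energy of the saddle point was lowered by three tenths of a kcal/mol.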